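`Br[C:1]#[N+:3][O-:6].C[C@H](Br)[CH:8]=[O:4]`

The bonds to look for are C1-O4 and O6-C8 in this reaction: `Br[C:1]#[N+:3][O-:6].C[C@H](Br)[CH:8]=[O:4]>>C[C@H](Br)[C@@H:8]1[O:6][N:3]=[C:1](Br)[O:4]1`. The step drawn here, read from left to right, is a 1,3-dipolar cycloaddition of a nitrile oxide to a carbonyl group.

One molecule on the left is bromonitrile oxide. Its C1 is triple-bonded to N3, N3 carries a positive formal charge, and the O6 joined to N3 carries a negative one. A bromine sits on C1. The other molecule is an aldehyde with a double bond between C8 and O4. C8 also carries one hydrogen and a stereocentre bearing a bromine and a methyl group.

The right side is a single molecule built around a five-membered ring of C8, O6, N3, C1 and O4. The new bond C1-O4 ties the aldehyde oxygen to the carbon of the nitrile oxide, and the new bond O6-C8 ties the oxide oxygen to the aldehyde carbon. C1-N3 is drawn as a double bond on this side, and O4-C8 drops to a single bond. No link between two atoms is lost, and the product is drawn with no formal charges. C8 is now a second stereocentre.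

Throughout this class two molecules become one; the two reaction energies told here are taken between the separate, relaxed molecules of the two sides, as the product side's energy less the reactant side's; a single level serves throughout, B3LYP-D3(BJ)/def2-SVP in the gas phase, for geometries and harmonic frequencies too; the free energies refer to 298.15 K and to ideal gases at 1 atm each; by the entropy term is meant minus the temperature times the step's change of entropy: plus where entropy falls, minus where it rises. In electronic energy the reaction energy is -36.5 kcal/mol, in free energy -19.9 kcal/mol: this step's correction comes to +16.6 kcal/mol. The entropy term, taken alone, is +14.5 kcal/mol: joining two molecules into one turns translation and rotation into vibration; zero-point energy and thermal enthalpy account for the other +2.1 kcal/mol of the correction. Across all classes, over 30,148 computed steps in which two molecules become one (none larger than 28 non-hydrogen atoms), the median correction is +18.1 kcal/mol, four in five from +16.0 kcal/mol to +19.8 kcal/mol; for a similar step of a class not counted here the rule by the count of molecules says: add 18.1 kcal/mol to its electronic reaction energy; margin 2.1 kcal/mol. The margin is too narrow for some kinds of joining, though, whose correction is only about 15 kcal/mol. Within the class, over 75 counted steps, the correction has its median at +17.4 kcal/mol; +16.2 kcal/mol to +18.4 kcal/mol holds four of five; this step's own correction lies inside that range. For a further step of the class: add 17.4 kcal/mol to its electronic reaction energy to obtain the one in free energy; margin 1.2 kcal/mol, that range's farthest reach from its median, which covers at least four in five of the counted steps; neither margin says how accurate a reaction energy is at this level: each measures the spread of the correction. This step by the count of molecules: -18.4 kcal/mol, against -19.9 kcal/mol from the calculation, a gap of 1.5 kcal/mol, inside the count's margin of 2.1 kcal/mol. By the class's median, -36.5 kcal/mol plus 17.4 kcal/mol, the estimate for this step is -19.1 kcal/mol: a gap of 0.8 kcal/mol to the computed -19.9 kcal/mol, inside the class's margin of 1.2 kcal/mol; here the class's rule comes nearer. This step's electronic reaction energy is better taken from ωB97M-V/def2-TZVP, which on the same geometries gives -45.6 kcal/mol.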